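`Cc1cccc(=[S:5])[nH:4]1.[OH2:2]`

We have to make H4-O2 and S5-H2, and we have to break H4-N4 and O2-H2; let us write the reaction on the board with those labels: `Cc1cccc(=[S:5])[nH:4]1.[OH2:2]>>Cc1cccc([SH:5])[n:4]1.[OH2:2]`. As drawn, from left to right, this step is a tautomerisation by a 1,3-proton shift over one relay molecule.

Let us read the left side slowly. The first species is `Cc1cccc(=[S:5])[nH:4]1`. Its ring has six atoms and carries a methyl group. N4 is a ring atom, it holds H4, and its two ring neighbours are the carbon with the methyl group and the carbon that bears S5. S5 is doubly bonded to that carbon and has no hydrogen of its own. The second species is `[OH2:2]`, a single water molecule, and in our labels its oxygen is O2 and one of its hydrogens is H2. On the right side, `Cc1cccc([SH:5])[n:4]1` has S5 bearing the former H2, N4 has lost H4, and `[OH2:2]` is water again, now with the former H4 on O2. So H4 and H2 are the two atoms in motion, and O2 is the atom that takes one and hands over the other.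

Two conventions go on the board before we read off any number. Energies are given in electronic energy at B3LYP-D3(BJ)/ma-def2-SVP (with p functions on hydrogen) in a conductor-like polarizable continuum model of water, unless something else is named, and a barrier is counted from the complex of the two partners; the geometries were optimised in that medium too. Bond orders are Wiberg bond orders in the IAO basis and charges are IAO charges.

Now the path, from the reactant end. Where does the transition state lie? 51% of the stretch of the path in which the bonds change lies before the transition state. Let us keep our eyes on H4 and H2 at that point: 51% of the way along the stretch of the path in which the bonds change the electronic energy at B3LYP-D3(BJ)/ma-def2-SVP (with p functions on hydrogen) in a conductor-like polarizable continuum model of water lies 18.8 kcal/mol above the complex of the two partners; H4-O2 measures 1.08 Å (bond order 0.56), S5-H2 measures 1.65 Å (0.51), H4-N4 measures 1.49 Å (0.31), O2-H2 measures 1.23 Å (0.42). How high is the climb to that point? The calculation gives an 18.8 kcal/mol barrier at B3LYP-D3(BJ)/ma-def2-SVP (with p functions on hydrogen) in a conductor-like polarizable continuum model of water, in electronic energy, above the complex of the two partners. Beside it we write a 19.6 kcal/mol barrier at ωB97M-V/def2-TZVP//B3LYP-D3(BJ)/ma-def2-SVP (with p functions on hydrogen) in a conductor-like polarizable continuum model of water, in electronic energy, above the complex of the two partners.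

Is this transition state early or late? Early or late is judged here by the bond orders: on average the four forming and breaking bonds have come 61% of their way at the transition state (early under 40%, late over 60%), which makes it late; the place on the way, in per cent of the stretch, is a second measure. Which of the four bonds are further along at that point? H4-N4 and H4-O2 are about equally far along at the transition state, and at the transition state, S5-H2 is less advanced than H4-O2.

Do the two bonds at H4 change together, or one after the other? Along the path H4-O2 and H4-N4 change together. Where along the stretch does each of the two reach the midpoint of its change? H4-O2 has made half of its change by 41% of the stretch of the path in which the bonds change, and H4-N4 has made half of its change by 42% of that stretch. And the two bonds at H2? S5-H2 has made half of its change by 51% of that stretch, and O2-H2 has made half of its change by 51% of that stretch. Over the whole path, the path runs in one stage.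

Now O2 and S5, the atoms that carry H4 and H2 on the right of the arrow: 97% of the way along the stretch of the path in which the bonds change the electronic energy at B3LYP-D3(BJ)/ma-def2-SVP (with p functions on hydrogen) in a conductor-like polarizable continuum model of water lies 11.8 kcal/mol above the complex of the two partners; H4-O2 measures 1.00 Å (bond order 0.71), S5-H2 measures 1.37 Å (0.88), H4-N4 measures 1.72 Å (0.17), O2-H2 measures 1.83 Å (0.09). The calculation finds a 10.5 kcal/mol reaction energy at B3LYP-D3(BJ)/ma-def2-SVP (with p functions on hydrogen) in a conductor-like polarizable continuum model of water, in electronic energy, between the minima at the two ends of the path.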